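Bonds come first; here is the whole step on the board: `O=[C:9]=[C:2](F)F.COC(C)(C)[C:3]#[CH:7]>>COC(C)(C)[C:3]1=[CH:7][C:2](F)(F)[C:9]1=O`. We have to make two bonds, C2-C7 and C9-C3. Nothing drawn here breaks outright. What gives way is bond order: C2-C9 drops to a single bond, and C3-C7 is triple in the alkyne and double in the ring.

Let us read the atoms. In `O=[C:9]=[C:2](F)F`, C9 carries the oxygen and C2 carries both fluorines. In `[CH:7]#[C:3]C(C)(C)OC`, C7 is the end carbon with its hydrogen, and C3 carries the carbon that holds a methoxy group and two methyl groups. So the fluorinated carbon C2 ends up bonded to C7, and the carbonyl carbon C9 ends up bonded to C3. The product `COC(C)(C)C1=CC(F)(F)C1=O` carries a four-membered ring. The step drawn here, read from left to right, is a [2+2] cycloaddition of a ketene with an alkyne to a cyclobutenone.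

What we want on the board next is a barrier, and the questions pile up at once. How high is the saddle point between these two ends? From which starting point do we count it? How far does the number move when the same geometries meet another level of theory, and how far when the medium changes?

We fix the convention here: the level is ωB97M-V/def2-TZVP//B3LYP-D3(BJ)/def2-SVP in the gas phase, the energies are given in electronic energy and a barrier is counted from the separated molecules, unless something else is named. For our saddle point the calculation gives a barrier of 7.0 kcal/mol at ωB97M-V/def2-TZVP//B3LYP-D3(BJ)/def2-SVP in the gas phase, in electronic energy, above the separated molecules.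

Now the starting point. The two partners also form a complex, and that minimum at the reactant end of the path is a zero of its own. Measured from there, the same saddle point carries a barrier of 10.1 kcal/mol at ωB97M-V/def2-TZVP//B3LYP-D3(BJ)/def2-SVP in the gas phase, in electronic energy, above the complex of the two partners. We can also ask how far apart the two zeros lie on the level where the geometries were optimised. Counted from the complex of the two partners the barrier in electronic energy at B3LYP-D3(BJ)/def2-SVP in the gas phase is 5.2 kcal/mol higher than counted from the separated molecules. One caution: in a basis of this size each partner borrows the other's basis functions once the two are close, which lowers the complex and the transition state by a few kcal/mol against the separated molecules (basis-set superposition).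

Next we leave every geometry where it is and change the level of theory alone. With the saddle point and the minima on both sides kept as optimised at B3LYP-D3(BJ)/def2-SVP, the barrier in electronic energy above the separated molecules in the gas phase comes to 2.2 kcal/mol at B3LYP-D3(BJ)/def2-SVP, 7.0 kcal/mol at B3LYP/6-31G(d), 5.4 kcal/mol at M06-2X/6-311+G(d,p), 2.5 kcal/mol at PBE0-D3(BJ)/def2-TZVP and 7.0 kcal/mol at ωB97M-V/def2-TZVP. Each of these can be set against the geometry's own level, one at a time. Going from B3LYP-D3(BJ)/def2-SVP to B3LYP/6-31G(d)//B3LYP-D3(BJ)/def2-SVP, in electronic energy in the gas phase, raises the barrier, counted from the separated molecules, by 4.8 kcal/mol. Likewise, going from B3LYP-D3(BJ)/def2-SVP to M06-2X/6-311+G(d,p)//B3LYP-D3(BJ)/def2-SVP, in electronic energy in the gas phase, raises the barrier, counted from the separated molecules, by 3.2 kcal/mol. And going from B3LYP-D3(BJ)/def2-SVP to PBE0-D3(BJ)/def2-TZVP//B3LYP-D3(BJ)/def2-SVP, in electronic energy in the gas phase, moves the barrier, counted from the separated molecules, by 0.3 kcal/mol: the two values count as about the same.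

Now the medium, with two continuum models for each of two solvents. At B3LYP-D3(BJ)/def2-SVP, in electronic energy, a conductor-like polarizable continuum model of acetonitrile in place of the gas phase lowers the barrier, counted from the separated molecules, by 1.4 kcal/mol. With the second model, at B3LYP-D3(BJ)/def2-SVP, in electronic energy, the SMD (solvation model based on density) continuum model of acetonitrile in place of the gas phase lowers the barrier, counted from the separated molecules, by 2.2 kcal/mol. Turning to the second solvent, at B3LYP-D3(BJ)/def2-SVP, in electronic energy, a conductor-like polarizable continuum model of toluene in place of the gas phase moves the barrier, counted from the separated molecules, by 0.7 kcal/mol: the two values count as about the same. Finally, at B3LYP-D3(BJ)/def2-SVP, in electronic energy, the SMD (solvation model based on density) continuum model of toluene in place of the gas phase lowers the barrier, counted from the separated molecules, by 1.3 kcal/mol.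

Where does the step lead? The path ends with a -70.0 kcal/mol reaction energy at B3LYP-D3(BJ)/def2-SVP in the gas phase, in electronic energy, between the minima at the two ends of the path. It also carries a -71.7 kcal/mol reaction energy at ωB97M-V/def2-TZVP//B3LYP-D3(BJ)/def2-SVP in the gas phase, in electronic energy, between the minima at the two ends of the path.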